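`CO[c:6]1[cH:9][cH:2]c(=O)o[cH:7]1.CS[C:4]#[C:5]C>>CO[C:6]1=[CH:9][C@H:2]2C(=O)O[C@@H:7]1[C:5](C)=[C:4]2SC`

`O=c1o[cH:7][c:6](C(F)(F)F)[cH:9][cH:2]1.CS[C:4]#[C:5]C>>CS[C:4]1=[C:5](C)[C@H:7]2OC(=O)[C@@H:2]1[CH:9]=[C:6]2C(F)(F)F`

One class holds both reactions shown: taken from left to right as drawn, either one is a Diels-Alder reaction of a 2-pyrone with an alkyne.

Both the methoxy member and the trifluoromethyl member have the same partner on the left-hand side, an alkyne with a methylsulfanyl group on C4 and a methyl group on C5, and each has a six-membered pyrone ring made up of the ring oxygen, the carbonyl carbon and the carbon atoms C2, C9, C6 and C7. C2 stands next to the carbonyl carbon, and C7 next to the ring oxygen. The right-hand side of each reaction is a single bicyclic lactone. Two bonds form, in both members alike: C2-C4 and C7-C5. As drawn, no pair of bonded atoms is parted. C2-C9 and C6-C7 each drop to a single bond, C9-C6 rises to a double bond, and C4-C5 drops from a triple to a double bond. The new carbon ring has six members: C2, C9, C6, C7, C5 and C4. The carbonyl carbon and the ring oxygen now form a bridge between C2 and C7. The one changed group stands on C6: a methoxy group in the methoxy member, a trifluoromethyl group in the trifluoromethyl member. On the left-hand side, C6 lies next to C7, which takes a new bond, and C9 lies between C6 and C2. On the right-hand side, the group sits on the double bond C9-C6, beside the bridgehead C7.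

The structures of reactants and products were optimised once, at B3LYP-D3(BJ)/def2-SVP, and both levels use them; lower means more negative or less positive, and a lower member is named only where the two differ by more than 1.0 kcal/mol; only the level changes; the reaction energies stay electronic and in the gas phase; either member's reaction energy is a difference between the separate, relaxed molecules of the two sides: right-hand side less left-hand side.

At B3LYP-D3(BJ)/def2-SVP the reaction energy of the methoxy member is -42.8 kcal/mol and that of the trifluoromethyl member -39.2 kcal/mol: the methoxy member is lower in reaction energy by 3.6 kcal/mol.

For the reaction energy at B3LYP-D3(BJ)/def2-TZVP the calculation returns -35.8 kcal/mol for the methoxy member and -31.9 kcal/mol for the trifluoromethyl member: the methoxy member is lower in reaction energy by 3.9 kcal/mol.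

Subtracting the methoxy member's reaction energy from the trifluoromethyl member's gives the energy of a formal exchange: the trifluoromethyl member's reaction forwards, the methoxy member's backwards.

Putting B3LYP-D3(BJ)/def2-TZVP in place of B3LYP-D3(BJ)/def2-SVP shifts the methoxy member's reaction energy by +7.0 kcal/mol and the trifluoromethyl member's by +7.3 kcal/mol; with its sign, the difference is +3.6 kcal/mol before and +3.9 kcal/mol after the change, 0.3 kcal/mol apart.

From 320 reactions of this class 550 pairs were formed and counted: the median sizes are 7.0 kcal/mol for the shift of a reaction energy and 0.6 kcal/mol for the change of a difference; in eight pairs out of ten the change stays at 1.0 kcal/mol or less; for the 430 pairs that can be ranked at B3LYP-D3(BJ)/def2-SVP, the ranking at B3LYP-D3(BJ)/def2-TZVP is the same in 391, reversed in none and too close to call in 39; this pair was itself counted for the class.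

For a pair of the class that was not counted, no correction is applied: the difference at B3LYP-D3(BJ)/def2-SVP is taken over at B3LYP-D3(BJ)/def2-TZVP, and eight times out of ten that misses by 1.0 kcal/mol or less; in 391 of the 430 ranked pairs the lower member stays the same; single reaction energies are shifted at least twice as much, 7.0 kcal/mol against 0.6 kcal/mol in the median; agreement between the two settings is counted; the accuracy of either level is a separate matter.

This pair: a change of 0.3 kcal/mol in the difference, within the 1.0 kcal/mol that covers eight pairs in ten; the ranking is the same both times: the methoxy member lies lower at B3LYP-D3(BJ)/def2-SVP and at B3LYP-D3(BJ)/def2-TZVP.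

How often such an estimate holds was counted on some computed cases of the class; for further cases it may hold less often.

On the same geometries the more reliable ωB97M-V/def2-TZVP gives reaction energies of -45.1 kcal/mol for the methoxy member and -40.6 kcal/mol for the trifluoromethyl member.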